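Take the step as drawn, `C/[N+:1]([CH2-:5])=[CH:6]/[C:7](C)=O.CC[C:4]#[CH:8]>>CC[C:4]1=[CH:8][C@@H:6]([C:7](C)=O)[N:1](C)[CH2:5]1`. In the ylide, N1 carries a methyl group and a formal positive charge. One neighbour of N1, C5, is a methylene end with a formal negative charge. The other, C6, bears one hydrogen and an acetyl group, attached through C7. In the alkyne, C8 is the terminal carbon with its hydrogen, and C4 carries an ethyl group.

Which atoms join? The product pairs C6 with C8 and C5 with C4, so two bonds form: C6-C8 and C5-C4. The carbon with the acetyl group meets the terminal carbon of the alkyne, and the methylene end meets the carbon with the ethyl group. The ring of the product has five atoms, C4, C8, C6, N1 and C5. It carries no formal charges, and C8-C4, drawn as a triple bond in the alkyne, is drawn double in the product, while N1-C6, drawn double in the ylide, is drawn single. As drawn, from left to right, this step is a 1,3-dipolar cycloaddition of an azomethine ylide to an alkyne.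

How high is the barrier to this step, and how far does that number differ from one level to another? The saddle point and the minima on both sides were optimised at B3LYP-D3(BJ)/def2-SVP, and every other level here is a single point on those geometries. The level is B3LYP-D3(BJ)/def2-SVP in the gas phase and the energies are given in electronic energy, unless something else is named; a barrier is counted from the separated molecules.

What does another basis set with the same functional do to the barrier? In electronic energy in the gas phase, the change from B3LYP-D3(BJ)/def2-SVP to B3LYP-D3(BJ)/def2-TZVP//B3LYP-D3(BJ)/def2-SVP raises the barrier, counted from the separated molecules, by 2.9 kcal/mol.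

Two other functionals on that basis set come next. In electronic energy in the gas phase, the change from B3LYP-D3(BJ)/def2-SVP to PBE0-D3(BJ)/def2-TZVP//B3LYP-D3(BJ)/def2-SVP moves the barrier, counted from the separated molecules, by 1.0 kcal/mol, which counts as about the same. In electronic energy in the gas phase, the change from B3LYP-D3(BJ)/def2-SVP to ωB97M-V/def2-TZVP//B3LYP-D3(BJ)/def2-SVP raises the barrier, counted from the separated molecules, by 3.1 kcal/mol.

The remaining level differs in both functional and basis set. In electronic energy in the gas phase, the change from B3LYP-D3(BJ)/def2-SVP to M06-2X/6-311+G(d,p)//B3LYP-D3(BJ)/def2-SVP raises the barrier, counted from the separated molecules, by 2.2 kcal/mol.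

How high, then, is the barrier itself at each level? The calculation starts from a 4.4 kcal/mol barrier in electronic energy above the separated molecules at B3LYP-D3(BJ)/def2-SVP in the gas phase. For the same saddle point there is also a 7.3 kcal/mol barrier in electronic energy above the separated molecules at B3LYP-D3(BJ)/def2-TZVP//B3LYP-D3(BJ)/def2-SVP in the gas phase. Next comes a 5.4 kcal/mol barrier in electronic energy above the separated molecules at PBE0-D3(BJ)/def2-TZVP//B3LYP-D3(BJ)/def2-SVP in the gas phase. Then stands a 7.5 kcal/mol barrier in electronic energy above the separated molecules at ωB97M-V/def2-TZVP//B3LYP-D3(BJ)/def2-SVP in the gas phase. The remaining single point yields a 6.6 kcal/mol barrier in electronic energy above the separated molecules at M06-2X/6-311+G(d,p)//B3LYP-D3(BJ)/def2-SVP in the gas phase.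

And what of the whole step, from the separated ylide and alkyne to the ring? The geometry's own level yields a reaction energy in electronic energy between the separate, relaxed molecules of the two sides at B3LYP-D3(BJ)/def2-SVP in the gas phase that comes to -68.2 kcal/mol. Beside it stands a reaction energy in electronic energy between the separate, relaxed molecules of the two sides at B3LYP-D3(BJ)/def2-TZVP//B3LYP-D3(BJ)/def2-SVP in the gas phase that comes to -60.8 kcal/mol. Next comes a reaction energy in electronic energy between the separate, relaxed molecules of the two sides at PBE0-D3(BJ)/def2-TZVP//B3LYP-D3(BJ)/def2-SVP in the gas phase that comes to -72.2 kcal/mol. Then there is a reaction energy in electronic energy between the separate, relaxed molecules of the two sides at ωB97M-V/def2-TZVP//B3LYP-D3(BJ)/def2-SVP in the gas phase that comes to -71.0 kcal/mol. The remaining single point has a reaction energy in electronic energy between the separate, relaxed molecules of the two sides at M06-2X/6-311+G(d,p)//B3LYP-D3(BJ)/def2-SVP in the gas phase that comes to -67.9 kcal/mol.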